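`C[C:9]([CH:8]=[CH2:6])=[CH2:5].c1ccc([CH:4]=[S:7])cc1`

What does the barrier of this step come to in two kinds of calculation, and what do I allow for on a next step of its class?

A methyl group sits on C9 and a phenyl group on C4, in the reaction as drawn: `C[C:9]([CH:8]=[CH2:6])=[CH2:5].c1ccc([CH:4]=[S:7])cc1>>C[C:9]1=[CH:8][CH2:6][S:7][C@H:4](c2ccccc2)[CH2:5]1`. As drawn, from left to right, this step is a hetero-Diels-Alder reaction of a diene with a thiocarbonyl compound. The diene `[CH2:6]=[CH:8][C:9](=[CH2:5])C` has one double bond between C9 and C5 and another between C8 and C6, and the single bond C9-C8 joins them. C5 and C6 are its two methylene ends, C8 bears a hydrogen, and the methyl group stands on the inner carbon C9. In the thiocarbonyl compound `[S:7]=[CH:4]c1ccccc1`, C4 bears a hydrogen and is double-bonded to the sulfur atom S7. Two bonds form: C5-C4 and C6-S7. C4-S7, C5-C9 and C8-C6 each drop to a single bond, and C9-C8 rises to a double bond. At the saddle point the reacting atoms form a ring of six atoms, and the transition state is endo, with phenyl as the reference group. New in the product `C[C:9]1=[CH:8][CH2:6][S:7][C@H:4](c2ccccc2)[CH2:5]1` is a six-membered ring holding one sulfur atom, with S7 between C4 and C6, and C4 is now a stereocentre.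

Counted from the separated molecules: electronic energies, gas phase, geometries from B3LYP-D3(BJ)/def2-SVP throughout. -12.5 kcal/mol: by so much this step's barrier moves from B3LYP/def2-SVP, 15.6 kcal/mol, to B3LYP-D3(BJ)/def2-SVP, 3.1 kcal/mol. In its class the 148 steps computed alike have a median move of -12.4 kcal/mol; between -14.7 kcal/mol and -9.6 kcal/mol fall eight of ten moves: this step lies inside that span. The barrier at B3LYP-D3(BJ)/def2-SVP of a next step computed alike is estimated by its barrier at B3LYP/def2-SVP with the class's median added, give or take 2.8 kcal/mol: among the steps counted the allowance covered eight of ten or more. The bare distance between this step's two barriers is 12.5 kcal/mol; the median puts the sum at 3.2 kcal/mol, a distance of 0.1 kcal/mol: within the allowance. This step belongs to the 148 steps counted.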